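`COC(=O)[c:2]1[n:1][cH:8][cH:5][n:6][n:11]1.CC[C:10](C)=[CH2:7]`

Two bonds have to be made, C2-C10 and C5-C7, and the drawing marks none as broken outright. Here is the step: `COC(=O)[c:2]1[n:1][cH:8][cH:5][n:6][n:11]1.CC[C:10](C)=[CH2:7]>>CC[C@@:10]1(C)[C@@:2]2(C(=O)OC)[N:1]=[CH:8][C@H:5]([N:6]=[N:11]2)[CH2:7]1`. The step drawn here, read from left to right, is a Diels-Alder reaction of an azine with an alkene.

Take nothing here on trust, and read the drawing atom by atom. The ring of `COC(=O)[c:2]1[n:1][cH:8][cH:5][n:6][n:11]1` has six members: N1, C2, N11, N6, C5 and C8, in that order around it. The ester group stands on C2, and C5 and C8 each carry a hydrogen. The other molecule, `[CH2:7]=[C:10](C)CC`, holds its double bond between C7, a methylene end, and C10, which bears a methyl and an ethyl group. The drawing pairs C2 with C10 and C5 with C7. C2 and C5 stand across the ring from each other, three bonds apart along either side, so the new bonds bridge it.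

The remaining bonds must change as well. C10-C7 drops to a single bond. In the ring, N11-N6 and N1-C8 each rise to a double bond, while C2-N11, C2-N1, N6-C5 and C8-C5 each drop to a single bond. In the product C2 holds the ester group, N1, N11 and C10, and C10 holds C2, C7, the methyl and the ethyl group.

Distances and energies lie beyond the drawing. The level is B3LYP-D3(BJ)/def2-SVP in the gas phase and the energies are given in electronic energy, unless something else is named; a barrier is counted from the complex of the two partners. The bond orders are of Wiberg's kind, in the IAO basis and the charges are IAO charges.

How far is C2 from C10, and C5 from C7, at the opening point? At 1% of the stretch of the path in which the bonds change the electronic energy at B3LYP-D3(BJ)/def2-SVP in the gas phase is 8.3 kcal/mol above the complex of the two partners, with C2-C10 at 2.80 Å (bond order 0.04), C5-C7 at 2.59 Å (0.06).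

Where, then, does the transition state lie? The transition state lies at 48% of the stretch of the path in which the bonds change. Judged by how far the bond changes have come, the transition state is central. The path runs in one stage.

How high does it stand? Its height is a barrier of 20.2 kcal/mol in electronic energy above the complex of the two partners at B3LYP-D3(BJ)/def2-SVP in the gas phase, and beside it stands a barrier of 23.3 kcal/mol in electronic energy above the complex of the two partners at ωB97M-V/def2-TZVP//B3LYP-D3(BJ)/def2-SVP in the gas phase.

The atoms to check now are C2, C10, C5 and C7. What do C2-C10 and C5-C7 show at the neighbouring point? At 49% of the stretch of the path in which the bonds change the electronic energy at B3LYP-D3(BJ)/def2-SVP in the gas phase is 20.2 kcal/mol above the complex of the two partners, with C2-C10 at 2.40 Å (bond order 0.27), C5-C7 at 1.97 Å (0.51).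

At 49% of that stretch the path is not yet at its end: the energy there lies 26.3 kcal/mol above the minimum at the product end of the path. The calculation gives a -6.1 kcal/mol reaction energy in electronic energy between the minima at the two ends of the path at B3LYP-D3(BJ)/def2-SVP in the gas phase. B3LYP-D3(BJ)/def2-SVP puts this step's reaction energy too high: on the same geometries ωB97M-V/def2-TZVP gives -12.6 kcal/mol.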